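What is drawn? `c1c2[C@@H](N([C@H:3]3c4ccccc4C(=O)CC3)C)CCc2ccc1.C1(=O)c2ccccc2C([N:4]1[O:2])=O>>c1c2c(ccc1)CC[C@@H]2N([C:3]1CCC(=O)c2c1cccc2)C.c12c(cccc1)C([N:4]([OH:2])C2=O)=O`. On the left, C3 carries H3, the amine nitrogen and an aromatic ring, and O2 sits on N4 of the phthalimide oxyl. On the right, the former H3 is bonded to O2. The C3-H3 bond breaks and the H3-O2 bond forms. Read left to right, the step is a hydrogen atom transfer to the phthalimide N-oxyl radical.

What has to be known to judge this step? One needs the height of its barrier and the two distances to H3 at the transition state.

The forecaster was shown the structures, the bonds that change, the method and the questions, but no number. The forecaster reasoned that C3 should be a weak site because it carries the amine nitrogen and is benzylic. It argued that charge passing from the amine to the oxyl should lower the barrier. The forecaster judged that aligning the breaking bond with the nitrogen lone pair and the aromatic ring would cost energy. It reasoned that the acyl group on the ring would slightly reduce the donor character of the substrate. The forecaster also expected weak contacts between the bound partners to be partly lost at the transition state, and that loss should add to the barrier.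

For the geometry, the forecaster expected a somewhat early transition state, with H3 closer to C3. It reasoned that the oxygen-hydrogen distance should be short at a central position because that bond is short at equilibrium. The forecaster concluded that C3-H3 and H3-O2 should be nearly equal at the saddle point.

Before any energy can be trusted, what kind of energy is it? The scale is gas-phase electronic energy, from the complex of the two partners. Both geometries and energies stem from OrbMol v2, a neural network potential. The potential approximates ωB97M-V/def2-TZVPD. A small network taught on like steps at the potential's target DFT level adjusted the electronic energies and left the geometries unchanged.

How do the two sides of the step compare? The calculation gives a -6.9 kcal/mol reaction energy from start to end of the path, the products staying together as one complex.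

And how high is the barrier itself? This step carries an activation barrier of 14.7 kcal/mol. The blind forecast of 8.0 kcal/mol for the barrier turned out 6.7 kcal/mol too low. One arrangement and conformer of the partners was followed, and a lower one is not ruled out.

What happens around O2? This atom's bond to the ring nitrogen shows N4-O2 measuring 1.25 Å at the path's start, N4-O2 at 1.32 Å at the transition state and N4-O2 at 1.36 Å at the path's end.

Now the carbon side of the transferring hydrogen. The bond that breaks measures C3-H3 at 1.10 Å at the path's reactant end. The computed saddle point has C3-H3 of length 1.23 Å. The forecast of 1.27 Å for C3-H3 lay 0.04 Å too long.

What remains is the oxygen side. The bond that forms measures H3-O2 at 0.97 Å in the path's last minimum. In the computed saddle point stands H3-O2 at 1.39 Å in the transition state. The forecast of 1.28 Å for H3-O2 was 0.11 Å too short. Zero-point energy is left out of the electronic energies, while a hydrogen moves in this step.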